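`CCOC(=O)C[C@@H:1]([CH2:5]C)[O:6][C:2](SC)=[S:8]`

Start with the drawing and trust nothing else yet. C1 carries O6, a methylene that leads on to the ethyl ester group, and C5. C5 carries a methyl group and H5, one of its hydrogens. O6 is joined to C2, and C2 bears S8 through a double bond as well as a second sulfur with a methyl group on it. The reaction as drawn is `CCOC(=O)C[C@@H:1]([CH2:5]C)[O:6][C:2](SC)=[S:8]>>CCOC(=O)C/[CH:1]=[CH:5]\C.CS[C:2](=[O:6])[SH:8]`. As drawn, from left to right, this step is a Chugaev elimination.

What must change can be read off both sides. H5-S8 forms, while H5-C5 and C1-O6 break. C5-C1 rises to a double bond, O6-C2 rises to a double bond, and C2-S8 drops to a single bond. The reacting atoms H5, S8, C2, O6, C1 and C5 form a ring of six atoms at the transition state.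

From these structures one would expect S8 to take H5 as C1-O6 breaks in one kinetic event. The path should then run in one stage. The forecaster pictured the forming H5-S8 and the breaking H5-C5 as one motion, and it judged that the two would change together. The transition state should be central, with the bonds that break and form both midway. The forecaster reasoned that the barrier would lie under that of the same shift onto a carbonyl oxygen, because the thiocarbonyl sulfur would be the better hydrogen acceptor. It assumed only weak activation from the ester group.

Now each claim goes to the test. Here the level is B3LYP-D3(BJ)/def2-SVP in the gas phase, energies are told in electronic energy and a barrier is measured from the minimum at the reactant end of the path, save where something else is named. By bond order is meant the Wiberg bond order in the IAO basis.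

How many stages does the path have? The blind forecast that the path would run in one stage holds: the path runs in one stage.

Where does the transition state lie? The transition state is reached at 55% of the stretch of the path in which the bonds change.

What holds H5 at that point, and what is left of C1-O6? 55% of the way along the stretch of the path in which the bonds change, the electronic energy at B3LYP-D3(BJ)/def2-SVP in the gas phase lies 35.7 kcal/mol above the minimum at the reactant end of the path; H5-S8 measures 1.86 Å (bond order 0.28), H5-C5 measures 1.22 Å (0.61), C1-O6 measures 2.12 Å (0.27). On where this summit stands, the blind forecast that the transition state would be central holds: judged by how far the bond changes have come at the transition state, 44% on average (under 40% early, over 60% late), the transition state is central; the per cent of the stretch says where it lies on the way, which is another measure.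

Does C1-O6 keep pace with H5-S8? Along the path H5-S8 lags behind C1-O6. For the pair of bonds at H5, the blind forecast that the two bonds would change together along the path has the numbers leaning against it: the bond orders at the transition state put the breaking H5-C5 slightly ahead of the forming H5-S8, though not by enough on every measure for a firm call.

How high is the summit? The calculation gives a 40.6 kcal/mol barrier in electronic energy above the minimum at the reactant end of the path at ωB97M-V/def2-TZVP//B3LYP-D3(BJ)/def2-SVP in the gas phase. Set beside it stands a 35.7 kcal/mol barrier in electronic energy above the minimum at the reactant end of the path at B3LYP-D3(BJ)/def2-SVP in the gas phase. The blind forecast of 31.0 kcal/mol for the barrier in electronic energy above the minimum at the reactant end of the path at B3LYP-D3(BJ)/def2-SVP in the gas phase proved 4.7 kcal/mol too low.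

Further along, does H5 still keep any hold on C5? 97% of the way along the stretch of the path in which the bonds change, the electronic energy at B3LYP-D3(BJ)/def2-SVP in the gas phase lies 19.4 kcal/mol above the minimum at the reactant end of the path; H5-S8 measures 1.36 Å (bond order 0.90), H5-C5 measures 1.93 Å (0.06), C1-O6 measures 2.41 Å (0.03). The point at 97% of that stretch is not the path's end: its energy stands 12.3 kcal/mol above the minimum at the product end of the path. For the whole step the calculation has a reaction energy that comes to 7.1 kcal/mol in electronic energy between the minima at the two ends of the path at B3LYP-D3(BJ)/def2-SVP in the gas phase.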